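`C[C:3](C)=[CH2:4].[OH:8][N:6]=[CH2:5]`

Six atoms make up the ring in which everything happens here: C3, C4, H8, O8, N6 and C5. Two of them, C3 and C4, come from the alkene `C=C(C)C`, whose labelled form is `C[C:3](C)=[CH2:4]`. The other four belong to the oxime `C=NO`, labelled `[OH:8][N:6]=[CH2:5]`. The product is `CC(C)(C)CN=O`, one molecule made from two.

Reading the drawn structures is simple enough. C4-H8 forms, which turns the methylene end of the alkene into a methyl group. C3-C5 forms and ties the two carbon skeletons to each other. O8-H8 breaks, so the hydrogen leaves oxygen for carbon. Around the ring the double bonds shift by one place. C3-C4 drops to a single bond. C5-N6 drops to a single bond. N6-O8 rises to a double bond. C3 ends up carrying four carbon neighbours, and the nitrogen ends up as part of a nitroso group.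

That leaves several things open. Is all of this done in one go, or is there a stop on the way? Where on the path does the top of the hill lie? How do the hydrogen's old bond and its new bond stand at that top? And how high is the hill?

Two conventions are needed for the walk along the path. On the energies, what follows is electronic energy at B3LYP-D3(BJ)/def2-SVP in the gas phase wherever nothing else is named, with each barrier counted from the complex of the two partners. On the bonds, the bond orders are of Wiberg's kind, in the IAO basis.

The place to look on the way up is H8, held between O8 and C4, and beside it the gap between C3 and C5. The calculation gives a clear view of both: 25% into the stretch of the path in which the bonds change, the electronic energy at B3LYP-D3(BJ)/def2-SVP in the gas phase stands at 23.1 kcal/mol above the complex of the two partners; C4-H8 is 1.61 Å long (bond order 0.16), C3-C5 is 2.35 Å long (0.14), O8-H8 is 1.01 Å long (0.70).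

Next comes the question of the summit. According to the calculation, the transition state comes at 39% of the stretch of the path in which the bonds change. As for its character, judged by how far the bond changes have come, the transition state is central. For the hydrogen in transit the calculation finds that at the transition state, O8-H8 and C4-H8 are about equally far along. On the number of acts, the path has a single stage.

Now the height. The calculation gives a 30.7 kcal/mol barrier in electronic energy above the complex of the two partners at B3LYP-D3(BJ)/def2-SVP in the gas phase. A second energy evaluation on the same geometries gives a 36.3 kcal/mol barrier in electronic energy above the complex of the two partners at ωB97M-V/def2-TZVP//B3LYP-D3(BJ)/def2-SVP in the gas phase.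

What remains is the product end, where the thing to inspect is the carbon-carbon link and the distance of H8 from the oxygen it left. There the calculation shows this state of affairs: 100% into the stretch of the path in which the bonds change, the electronic energy at B3LYP-D3(BJ)/def2-SVP in the gas phase stands at -0.3 kcal/mol above the complex of the two partners; C4-H8 is 1.10 Å long (bond order 0.92), C3-C5 is 1.66 Å long (0.90), O8-H8 is 1.90 Å long (0.04).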